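`COC(=O)[C:9](C#N)=[N+:2]=[N-:8].O=C(C(F)(F)F)[CH:7]=[CH2:4]`

How high is the barrier when this diazo compound adds to this alkene, and where does the transition state lie?

Let us begin with the drawing and go through it atom by atom, keeping the labels in view, since every atom below is called by its label. In the diazo compound, C9 carries a methyl ester group and a cyano group. C9 is double-bonded to N2, the central nitrogen of the chain, which has the formal positive charge. N8 stands at the far end of that chain and has the formal negative charge. In the alkene, C7 carries one hydrogen and a ketone carbonyl, and the trifluoromethyl group stands on the carbonyl carbon. C4 is the methylene end of the double bond, with two hydrogens and no other group. Here is the reaction as drawn: `COC(=O)[C:9](C#N)=[N+:2]=[N-:8].O=C(C(F)(F)F)[CH:7]=[CH2:4]>>COC(=O)[C@@:9]1(C#N)[N:2]=[N:8][C@H:7](C(=O)C(F)(F)F)[CH2:4]1`.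

As drawn, from left to right, this step is a 1,3-dipolar cycloaddition of a diazo compound to an alkene.

Now read the right-hand side of the drawing. The product has a ring of five atoms. Going round it, we meet C9, N2, N8, C7 and C4. C9-C4 forms, and N8-C7 forms. C9-N2 drops to a single bond, and C4-C7 drops to a single bond. C9 keeps its ester and cyano groups, and C7 keeps its ketone side chain.

To follow this along the path, we need the terms of the calculation. The setting, unless another is named: electronic energy, B3LYP-D3(BJ)/def2-SVP, the gas phase, with a barrier measured from the complex of the two partners. Bond orders are Wiberg bond orders in the IAO basis. The path runs in one stage.

Look now at the carbon C9 and its partner C4, and at N8 and its partner C7. The point at 2% of the stretch of the path in which the bonds change has an electronic energy at B3LYP-D3(BJ)/def2-SVP in the gas phase of 10.9 kcal/mol above the complex of the two partners, with 2.59 Å for C9-C4 (bond order 0.07), 2.66 Å for N8-C7 (0.04).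

How high does the path go? The calculation finds a barrier that comes to 21.9 kcal/mol in electronic energy above the complex of the two partners at B3LYP-D3(BJ)/def2-SVP in the gas phase, and beside it stands a barrier that comes to 23.3 kcal/mol in electronic energy above the complex of the two partners at ωB97M-V/def2-TZVP//B3LYP-D3(BJ)/def2-SVP in the gas phase.

Where on the way does the transition state lie? 43% of the stretch of the path in which the bonds change lies before the transition state.

And how far have the two forming bonds come there, counted in bond order? The two forming bonds have made 38% of their change in bond order at the transition state, on average: by that measure (under 40% early, over 60% late) it is early; where it lies on the way, in per cent of the stretch, is another measure.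

Stay with the same four atoms, C9, C4, N8 and C7. The point at 49% of the stretch of the path in which the bonds change has an electronic energy at B3LYP-D3(BJ)/def2-SVP in the gas phase of 21.3 kcal/mol above the complex of the two partners, with 2.00 Å for C9-C4 (bond order 0.55), 2.21 Å for N8-C7 (0.37). The point at 49% of that stretch is not the path's end: its energy stands 29.3 kcal/mol above the minimum at the product end of the path. The step as a whole has a -8.0 kcal/mol reaction energy in electronic energy between the minima at the two ends of the path at B3LYP-D3(BJ)/def2-SVP in the gas phase. This step's reaction energy is better taken from ωB97M-V/def2-TZVP, which on the same geometries gives -16.7 kcal/mol.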